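Question: for the addition of `C[CH:1]=O` to `N[C:4](N)=[N:7]O` giving `C[C:1](=O)[N:7](O)[CH:4](N)N`, how high is the barrier, how long are the two bonds to H1 at the saddle point, and where does the transition state stand between the two sides?

The forecaster thought at once of a four-centre addition, with H1 handed over as a hydride while N7 closes onto C1. It reasoned that such a small quadrilateral of reacting atoms would make the step expensive. The forecaster argued that the two amino groups on C4 push electron density toward that carbon, so that C4 should be a poor acceptor of a hydride. It reasoned further that the guanidine unit would give up the stabilisation of its planar delocalised system once C4 turns tetrahedral. In the forecaster's view the hydroxyl group on N7 withdraws density, so that N7 would be only a moderate nucleophile toward C1. The methyl group on C1 was thought to disfavour the approach slightly. The forecaster judged the aldehyde bond to H1 to be strong and not polarised toward hydride loss, and a high barrier was therefore expected. The forecaster pictured H1 roughly between its two carbons, with C1-H1 expected to be stretched beyond its normal length and H1-C4 expected to be still long. The forecaster assumed that bond making and bond breaking would have come comparably far and that the product would be thermodynamically unremarkable, so that the transition state should be central.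

As drawn, the labelled reaction is `C[CH:1]=O.N[C:4](N)=[N:7]O>>C[C:1](=O)[N:7](O)[CH:4](N)N`. C1-H1 breaks, while H1-C4 forms and C1-N7 forms. C4-N7 drops to a single bond. At the transition state the reacting atoms C1, H1, C4 and N7 make up a ring of four atoms.

The RGD1 data set gives the saddle point and the energies: electronic energies at B3LYP-D3/TZVP in the gas phase, each side as the set optimised it, each molecule on its own. Ours, on the set's geometries, are the bond orders (Wiberg, IAO basis) and the IAO charges, at B3LYP-D3(BJ)/def2-SVP. The set assigned the saddle point to this reaction with a trained classifier, and it reports no path followed from it at a DFT level.

The geometry comes before the energies. The optimised saddle point has a C1-H1 distance of 1.42 Å at the transition state. On this breaking bond, the forecast of 1.35 Å for C1-H1 is 0.07 Å shorter than the calculated value and counts as a hit. The partner carbon is found with an H1-C4 distance of 1.57 Å. The forecast of 1.45 Å for H1-C4 is 0.12 Å shorter than the calculated value and counts as a hit. The remaining new contact of the ring shows a C1-N7 distance of 1.58 Å, along with a C1-N7 bond order of 0.78. The former double bond shows a C4-N7 bond order of 1.01.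

How far has each bond come? In shares of the change, C1-H1 stands at 51% of its change in bond order, and H1-C4 stands at 37% of its change in bond order. For the bond to nitrogen, C1-N7 stands at 63% of its change in bond order. Over the set, on average the three forming and breaking bonds stand at 50% of their change in bond order. As to the position of the saddle point, the blind forecast that the transition state would be central holds: this is a central transition state.

Now the energies. The calculation finds a reaction energy of -9.0 kcal/mol. For the way back there is a reverse barrier of 57.9 kcal/mol above the product. The forward climb comes out as a 48.8 kcal/mol barrier above the separate reactants. Regarding that height, the blind forecast of 40.0 kcal/mol for the barrier lies 8.8 kcal/mol under the calculated value.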